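The step as drawn is `C([CH:6]=[CH2:7])Oc1c(C(=O)c2[nH]nc(c2)C#N)cc(C)c(F)[c:3]1>>[C@@H:6]1([CH2:7])[c:3]2c(c(C(c3cc(n[nH]3)C#N)=O)cc(C)c2F)OC1`. On the left, C3 is the radical centre of a benzene ring. One neighbour of C3 bears the fluorine, and the other bears the oxygen of the allyl ether. From that oxygen a methylene group leads to C6, which is double-bonded to the terminal C7.

The step is an attack of an aryl radical on an allyl group that makes a five-membered ring.

Which atom of the double bond does C3 bond to? It is C6, the inner carbon, and C6-C3 forms. The new ring holds C3, C6, the methylene carbon, the oxygen and the ring carbon bearing that oxygen.

What becomes of the other alkene carbon? C7-C6 turns into a single bond, and C7 stands outside the new ring as a methylene group carrying the radical.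

How far apart are C3 and C6 at the saddle, and what does the double bond look like there? The calculation shows C6-C3 at 2.39 Å at the saddle point, with C7-C6 at 1.34 Å in the transition structure. For comparison, the drawn double bond appears with C7-C6 of length 1.32 Å at the reactant end. Both bonds are drawn single on the right, with C6-C3 of length 1.52 Å at the path's product end and C7-C6 measuring 1.48 Å at the path's product end.

What is the barrier, and what energy separates the two sides?

Energies and coordinates were produced by OrbMol v2 (a neural network potential). For the energies, counting starts at the minimum on the reactant side, with gas-phase electronic energy.

The ring closure meets a barrier that comes to 1.6 kcal/mol. For the whole step the computation finds a -36.5 kcal/mol reaction energy between the two end minima. The path started from a single starting conformer. The potential was built to copy ωB97M-V in def2-TZVPD.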